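Two bonds change in `CC[C@@H](NC(=O)c1c(nn2ccc[n:9]c21)C)c1ccc(OC)cc1.[Br:3][CH2:5]C=C>>C(=O)(N[C@@H](c1ccc(cc1)OC)CC)c1c(C)nn2ccc[n+:9]([CH2:5]C=C)c21.[Br-:3]`: N9-C5 forms and C5-Br3 breaks. The step is a substitution of halide by the ring nitrogen of a pyridine-type heteroarene. In the substrate, N9 is a two-coordinate nitrogen in the six-membered ring of a fused bicyclic heteroarene. C5 is the methylene carbon of the allyl bromide, bonded to Br3 and to the vinyl group. In the product, N9 carries the allyl group and a formal positive charge, and Br3 stands alone as bromide, so two neutral molecules give a cation and an anion. The amide side chain on the five-membered ring holds no changing bond.

How high is the barrier of this step? The saddle point is one structure, but how many numbers can be quoted for it, in which kind of energy, and from which zero?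

To put a number on the step, the scale is gas-phase electronic energy, from the isolated molecules, except where stated. The source of both geometries and energies is OrbMol v2 (a neural network potential). The step has a 33.0 kcal/mol barrier, in electronic energy, above the separated molecules. The path started from one starting conformer.

What happens to this figure in free energy? In the treatment of low modes after Grimme, each vibration's entropy lies between that of a harmonic oscillator and that of a free rotor, the softer the vibration the closer to the rotor, while zero-point energy and enthalpy stay harmonic. In free energy (298 K, 1 atm, low modes after Grimme), the barrier counted from the separate molecules stands 15.2 kcal/mol higher than in electronic energy. The step then has a 48.2 kcal/mol barrier, in free energy, above the separated molecules.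

The remaining question concerns the zero: from which point is the barrier counted when two partners meet? From the two partners' complex the electronic barrier is 8.5 kcal/mol higher than from the separated molecules. The step then has a 41.5 kcal/mol barrier, in electronic energy, above the complex of both partners. Beside it stands a 41.8 kcal/mol barrier, in free energy, above the complex of the two partners. The potential approximates ωB97M-V in def2-TZVPD.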